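Question: how far apart do the two computed barriers of this step lie, does the step go with its class, and what is to be allowed for on a next step of that class? In `[CH:5]#[N+:2][CH2-:9].C/[CH:6]=[CH:4]\C>>C[C@@H:6]1[CH:5]=[N:2][CH2:9][C@@H:4]1C`, C5 carries one hydrogen and a triple bond to N2, which bears the formal positive charge, and C9 is a methylene end with the formal negative charge. C6 and C4 share a double bond, and each carries one methyl group and one hydrogen, the two methyl groups cis. The step drawn here, read from left to right, is a 1,3-dipolar cycloaddition of a nitrile ylide to an alkene. C5-C6 and C9-C4 form as new bonds, and C6-C4 drops to a single bond. The new ring in `C[C@@H:6]1[CH:5]=[N:2][CH2:9][C@@H:4]1C` is five-membered and uncharged; C5 now holds a double bond to N2, and C6 and C4 are stereocentres. The geometries come from B3LYP-D3(BJ)/def2-SVP; the barriers, electronic energies in the gas phase, count from the separated molecules. Between B3LYP/def2-SVP and B3LYP-D3(BJ)/def2-SVP this step's barrier moves by -6.4 kcal/mol: from 14.1 kcal/mol to 7.7 kcal/mol. The moves of 250 steps computed alike in its class have the median -7.2 kcal/mol; eight of ten of those steps lie between -8.7 kcal/mol and -6.1 kcal/mol: this step lies inside that span. In eight of ten or more of these steps the class's median, added to the barrier at B3LYP/def2-SVP, gave the barrier at B3LYP-D3(BJ)/def2-SVP to within 1.5 kcal/mol: on a next step of the class computed alike allow for that much. Taken as it is, this step's barrier at B3LYP/def2-SVP misses the one at B3LYP-D3(BJ)/def2-SVP by 6.4 kcal/mol; after the median is added the sum, 6.9 kcal/mol, stands 0.8 kcal/mol away, within the allowance. This step is itself among the 250 steps counted.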